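What has to be known before anything else is where the frontier orbitals of the two molecules lie in `FC(F)(F)[C:6](C(F)(F)F)=[O+:4][O-:3].CC(C)(C)[OH:1]>>CC(C)(C)[O:1][C:6](C(F)(F)F)(C(F)(F)F)[O:4][OH:3]`. Partner A is `[O-:3][O+:4]=[C:6](C(F)(F)F)C(F)(F)F`, which bears O3, O4 and C6, and partner B is `CC(C)(C)[OH:1]`, which bears O1 and H1. Partner A has the HOMO of partner A at -8.0 eV at B3LYP-D3(BJ)/def2-SVP and the LUMO of partner A at -4.1 eV at B3LYP-D3(BJ)/def2-SVP. Partner B has the HOMO of partner B at -7.2 eV at B3LYP-D3(BJ)/def2-SVP and the LUMO of partner B at 1.1 eV at B3LYP-D3(BJ)/def2-SVP. Which filled orbital lies closer to which empty one? The gap from the HOMO of partner A to the LUMO of partner B at B3LYP-D3(BJ)/def2-SVP, 9.1 eV, is larger than the gap from the HOMO of partner B to the LUMO of partner A at B3LYP-D3(BJ)/def2-SVP, 3.2 eV.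

As drawn, from left to right, this step is an addition of the O-H bond of a single water or alcohol molecule across a carbonyl oxide, computed in the gas phase. Now the structures themselves. C6 carries two trifluoromethyl groups and is doubly bonded to O4, which carries the terminal O3; O1 carries a tert-butyl group and H1. C6-O1 forms, O3-H1 forms and O1-H1 breaks, and C6-O4 drops to a single bond. Does H1 travel while the new carbon-oxygen bond is being made, or does one event wait for the other? For that, the saddle point has to be inspected.

H1 begins on O1, with O1-H1 at 0.97 Å at the reactant end of the path. The saddle point, with a single imaginary frequency of 208i cm-1, shows lengths of 1.98 Å for C6-O1 and 1.64 Å for O3-H1 and 1.02 Å for O1-H1 at the transition state. By bond order is meant the Wiberg bond order in the IAO basis, by charge the IAO charge, at B3LYP-D3(BJ)/def2-SVP. How far has each bond come on that scale? C6-O1 has covered 31% of the way to its product bond order at the transition state. O3-H1 has covered 20% of the way to its product bond order, and O1-H1 has covered 19% of the way to its product bond order. Do the two bonds to H1 change as a pair? Along the path O3-H1 and O1-H1 change together, and at the transition state, O3-H1 and O1-H1 are about equally far along. What of C6-O4, which drops to a single bond in the drawing? The saddle point has a bond order of 1.40 for C6-O4 at the transition state. Where between reactant and product does this point lie? The three forming and breaking bonds have made 23% of their change in bond order on average, and the transition state is early. Does the path pause anywhere on the way? The path runs in two stages through a single transition state, with no minimum between them.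

Which partner gives electrons? Partner B has given up 0.17 e of charge at the transition state, and partner A has taken up 0.17 e of charge at the transition state. Which atoms show it? On O1 the calculation has -0.55 e on O1 at the reactant end of the path and -0.45 e on O1 at the transition state. On O3 it has -0.39 e on O3 at the reactant end of the path and -0.47 e on O3 at the transition state.

Energies are the remaining question. Unless the sentence names something else, read every energy as electronic energy at ωB97M-V/def2-TZVP on geometries from B3LYP-D3(BJ)/def2-SVP in the gas phase and every barrier as measured from the separated molecules. What does it cost to bend each partner into shape? The electronic distortion energy of partner A at B3LYP-D3(BJ)/def2-SVP in the gas phase, 17.2 kcal/mol, is larger than that of partner B, 3.4 kcal/mol. How do the two bent partners interact? The calculation finds an electronic interaction energy of -30.6 kcal/mol between the two distorted partners at the transition state at B3LYP-D3(BJ)/def2-SVP in the gas phase. How high, then, is the barrier? The calculation gives a -6.1 kcal/mol barrier above the separated molecules, in electronic energy at ωB97M-V/def2-TZVP//B3LYP-D3(BJ)/def2-SVP in the gas phase. Beside it stands a 2.9 kcal/mol barrier above the complex of the two partners, in electronic energy at ωB97M-V/def2-TZVP//B3LYP-D3(BJ)/def2-SVP in the gas phase. The minus sign means that the saddle point lies below the separated molecules, which first bind to a complex 9.0 kcal/mol below them. Where does the step end? It ends with a -58.1 kcal/mol reaction energy between the separate, relaxed molecules of the two sides, in electronic energy at ωB97M-V/def2-TZVP//B3LYP-D3(BJ)/def2-SVP in the gas phase.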